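In `C[C:7](C)=[S+:9][O-:8].C[C:4]#[C:3]c1cccnc1>>C[C:7]1(C)[S:9][O:8][C:3](c2cccnc2)=[C:4]1C` the alkyne carbon C3 bears a 3-pyridyl ring and its neighbour C4 bears a methyl group, while C7 of the partner `C[C:7](C)=[S+:9][O-:8]` carries two methyl groups. The partner is drawn with a positive charge on S9 and a negative charge on O8, and neither charge remains in the drawn product. Two bonds form, C7-C4 and O8-C3, and the product is a five-membered ring that runs from C7 through S9 and O8 to C3 and C4. C7-S9 drops to a single bond, and C3-C4 drops from a triple to a double bond. The second case keeps this partner and changes the alkyne to `C[C:4]#[C:3]CC`, which has the same methyl group on C4 and an ethyl group on C3. This pair therefore isolates one variable, and it sits directly on an atom that gains a bond.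

From the structures, the forecaster expected the electron-poor ring on C3 to pull density from the triple bond and to lower the empty orbital of the alkyne. It reasoned that the ring would also conjugate with the developing alkene in the transition state. The forecaster thought that the ethyl member would offer an unpolarized alkyne without that conjugation. The forecaster concluded that the 3-pyridyl member would have the lower barrier, and it guessed a definite size for the gap between the two.

Unless something else is named, an energy here is an electronic energy at ωB97M-V/def2-TZVP on geometries from B3LYP-D3(BJ)/def2-SVP in the gas phase, and a barrier is counted from the complex of the two partners. The blind forecast that the 3-pyridyl member would have the lower barrier does not hold: the barrier in electronic energy above the complex of the two partners at ωB97M-V/def2-TZVP//B3LYP-D3(BJ)/def2-SVP in the gas phase for the 3-pyridyl member, 32.2 kcal/mol, is higher than that for the ethyl member, 30.4 kcal/mol. On the size of the gap, the blind forecast of 3.0 kcal/mol for the gap by which the 3-pyridyl member would lie below the other, both barriers taken in electronic energy above the complex of the two partners at ωB97M-V/def2-TZVP//B3LYP-D3(BJ)/def2-SVP in the gas phase, came out 4.8 kcal/mol too large. Set side by side, the barrier in electronic energy above the complex of the two partners at ωB97M-V/def2-TZVP//B3LYP-D3(BJ)/def2-SVP in the gas phase of the 3-pyridyl member lies 1.8 kcal/mol above that of the ethyl member. For comparison, the ethyl member has a 23.5 kcal/mol barrier in electronic energy above the complex of the two partners at B3LYP-D3(BJ)/def2-SVP in the gas phase for the ethyl member. Beside it, the 3-pyridyl member has a 25.1 kcal/mol barrier in electronic energy above the complex of the two partners at B3LYP-D3(BJ)/def2-SVP in the gas phase for the 3-pyridyl member.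

What do the two saddle points look like? The group that was changed stands on C3. The bond to ask about next is O8-C3. Here O8-C3 at the transition state of the 3-pyridyl member, 2.20 Å, is longer than that bond at the transition state of the ethyl member, 2.14 Å. At the other forming bond, C7-C4 at the transition state of the 3-pyridyl member, 2.22 Å, is shorter than that bond at the transition state of the ethyl member, 2.27 Å. Distances alone leave open how far each bond has come, and a measure of bonding is needed for that. The bond orders are of Wiberg's kind, in the IAO basis, at B3LYP-D3(BJ)/def2-SVP. On this measure, the two members are about the same in the share of its change in bond order that C7-C4 has made and the share of its change in bond order that O8-C3 has made, all at the transition state. Along the path, the transition state is early in both members. At the product end, the reaction energy in electronic energy between the minima at the two ends of the path at ωB97M-V/def2-TZVP//B3LYP-D3(BJ)/def2-SVP in the gas phase for the ethyl member, -38.4 kcal/mol, and that for the 3-pyridyl member, -38.4 kcal/mol, are about the same.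

Does the O8-C3 distance at the transition state go along with the barrier in this pair?

In this pair the lower barrier in electronic energy above the complex of the two partners at ωB97M-V/def2-TZVP//B3LYP-D3(BJ)/def2-SVP in the gas phase goes with the shorter O8-C3 distance at the transition state.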